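`Br[C:9]#[N+:8][O-:5].CC/[CH:2]=[CH:4]/C=O`

Five atoms carry every change in this step: C9, N8 and O5 of `Br[C:9]#[N+:8][O-:5]`, and C2 and C4 of `CC/[CH:2]=[CH:4]/C=O`. At the saddle point these reacting atoms form a ring of five, with the aldehyde's carbonyl group s-cis to the reacting C2-C4 double bond. What do the drawn structures demand? C9-C2 forms and O5-C4 forms. C9-N8, drawn as a triple bond in the bromine-bearing reactant, drops to a double bond. C2-C4, the alkene of the aldehyde partner, drops to a single bond. The ethyl group stays on C2, the aldehyde group stays on C4, and bromine stays on C9. The product is `CC[C@@H:2]1[C:9](Br)=[N:8][O:5][C@H:4]1C=O`, whose new ring holds one oxygen and one nitrogen side by side.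

So much can be read off without a computer. What cannot be read off is the height of the saddle point, and a sceptic asks at once: a height by which measure, and counted from where? That has to be fixed beforehand: what follows is electronic energy at B3LYP-D3(BJ)/def2-SVP in the gas phase wherever nothing else is named, with each barrier counted from the separated molecules. All geometries, the saddle point and the minima on both sides, were optimised at B3LYP-D3(BJ)/def2-SVP; the other levels are single points on those same structures.

How high, then, is the climb at the geometry's own level? The answer from the optimisation is a barrier of 4.7 kcal/mol in electronic energy above the separated molecules at B3LYP-D3(BJ)/def2-SVP in the gas phase. And where do the two molecules end up once both bonds are closed? The ring closure comes with a -45.6 kcal/mol reaction energy in electronic energy between the separate, relaxed molecules of the two sides at B3LYP-D3(BJ)/def2-SVP in the gas phase.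

How much of that number belongs to the step and how much to the level? Take the dispersion-corrected sibling with the same basis set next. Its single points yield a barrier of 5.6 kcal/mol in electronic energy above the separated molecules at PBE0-D3(BJ)/def2-SVP//B3LYP-D3(BJ)/def2-SVP in the gas phase, beside a -51.9 kcal/mol reaction energy in electronic energy between the separate, relaxed molecules of the two sides at PBE0-D3(BJ)/def2-SVP//B3LYP-D3(BJ)/def2-SVP in the gas phase. Set against the starting level, in electronic energy in the gas phase, the change from B3LYP-D3(BJ)/def2-SVP to PBE0-D3(BJ)/def2-SVP//B3LYP-D3(BJ)/def2-SVP moves the barrier, counted from the separated molecules, by 0.9 kcal/mol, which counts as about the same.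

Then the remaining level, which differs in both respects. Here the result is a barrier of 8.5 kcal/mol in electronic energy above the separated molecules at M06-2X/6-31G(d)//B3LYP-D3(BJ)/def2-SVP in the gas phase. The ring closure is given as a -58.0 kcal/mol reaction energy in electronic energy between the separate, relaxed molecules of the two sides at M06-2X/6-31G(d)//B3LYP-D3(BJ)/def2-SVP in the gas phase. As for the barrier's difference, in electronic energy in the gas phase, the change from B3LYP-D3(BJ)/def2-SVP to M06-2X/6-31G(d)//B3LYP-D3(BJ)/def2-SVP raises the barrier, counted from the separated molecules, by 3.9 kcal/mol.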